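The bonds to be made can be read off `N#CC[N:7]=[N+:8]=[N-:9].c1csc([C:2]#[CH:6])c1>>N#CC[n:7]1[n:8][n:9][cH:6][c:2]1-c1cccs1`: N7-C2 and N9-C6 form, and none of the bonds drawn in the reactants breaks outright. As drawn, from left to right, this step is a 1,3-dipolar cycloaddition of an azide to an alkyne. The azide is `N#CC[N:7]=[N+:8]=[N-:9]`, a chain of three nitrogens, N7, N8 and N9, attached through N7 to a methylene carbon that bears a cyano group. It is drawn with a positive charge on N8 and a negative charge on N9. The alkyne is `[CH:6]#[C:2]c1cccs1`, a thiophene ring with a carbon-carbon triple bond, C2-C6, on the ring carbon next to sulfur. C2 is the alkyne carbon attached to the thiophene; C6 is the terminal alkyne carbon and carries a hydrogen. The product is `N#CC[n:7]1[n:8][n:9][cH:6][c:2]1-c1cccs1`, one molecule with a new five-membered triazole ring made of N7, N8, N9, C6 and C2. C2-C6 drops to a double bond in this ring. N7-N8 and N8-N9, both double bonds in the azide, are ring bonds of the triazole, and the two formal charges are gone. The new bond at N7 goes to the carbon that carries the thiophene, and the new bond at N9 goes to the carbon that carries the hydrogen. In this class two molecules become one; geometries, harmonic frequencies and energies are all computed at B3LYP-D3(BJ)/def2-SVP in the gas phase; both reaction energies are taken between the separate, relaxed molecules of the two sides, the reactant side's energy being taken off the product side's. A correction of +5.0 kcal/mol leads from this step's reaction energy of -74.1 kcal/mol in electronic energy to -69.1 kcal/mol with zero-point energy. Zero-point energy is what vibrations hold even at absolute zero; two molecules end as one, so free motion has turned into further vibrations, and the product side holds more zero-point energy. Taking every class together, over 22,029 computed steps in which two molecules become one, none larger than 28 non-hydrogen atoms, around a median of +4.5 kcal/mol, four in five of the corrections lie from +3.4 kcal/mol to +5.6 kcal/mol; a step of an unknown class can go by this: add 4.5 kcal/mol to its electronic reaction energy, give or take 1.1 kcal/mol. That count is mostly of cycloadditions, though, and a whole class of any kind can lie outside its margin. Among 427 counted steps of this class the median correction is +4.9 kcal/mol; +4.3 kcal/mol to +5.3 kcal/mol holds four in five; the step told here stands inside that range. To estimate the reaction energy with zero-point energy of a further step of this class, add 4.9 kcal/mol to its electronic reaction energy and allow 0.6 kcal/mol, as far as that range reaches from the median; such a margin covers the correction alone and says nothing of how accurate either reaction energy is. For this step the coarser estimate is -69.6 kcal/mol, the computed value -69.1 kcal/mol: 0.5 kcal/mol away, inside the coarser rule's margin of 1.1 kcal/mol. The class's rule, worked likewise: -74.1 kcal/mol plus 4.9 kcal/mol gives -69.2 kcal/mol, 0.1 kcal/mol from the computed -69.1 kcal/mol, inside the class's margin of 0.6 kcal/mol; of the two the class's rule lands nearer.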